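Start with the bonds that have to be made and broken, and read them off the reaction as drawn: `C[C@@H:5]1[O:2][CH:3]=[C:8]1c1ncco1>>C/[CH:5]=[C:8](\c1ncco1)[CH:3]=[O:2]`. What changes? O2-C5 breaks, O2-C3 rises to a double bond, C8-C5 rises to a double bond, and C3-C8 drops to a single bond. The ring on the left has four atoms, one of them oxygen, and it carries a methyl group and a five-membered ring.

As drawn, from left to right, this step is a four-electron ring opening of a 2H-oxete.

So how high is the barrier? And when you quote "the barrier", which number do you mean? One saddle point can carry several correct figures, so let us agree on a starting convention: what follows is electronic energy at ωB97M-V/def2-TZVP on geometries from B3LYP-D3(BJ)/def2-SVP in the gas phase wherever nothing else is named, with each barrier counted from the reactant at its lowest located minimum.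

The bare electronic energy comes first, and the calculation finds a 24.7 kcal/mol barrier in electronic energy above the reactant at its lowest located minimum at ωB97M-V/def2-TZVP//B3LYP-D3(BJ)/def2-SVP in the gas phase. What happens once you include zero-point energy? You then have a 22.9 kcal/mol barrier in electronic energy with zero-point energy above the reactant at its lowest located minimum at ωB97M-V/def2-TZVP//B3LYP-D3(BJ)/def2-SVP in the gas phase. For enthalpy, the computed figure is a 23.0 kcal/mol barrier in enthalpy above the reactant at its lowest located minimum at ωB97M-V/def2-TZVP//B3LYP-D3(BJ)/def2-SVP in the gas phase.

The free energy of activation is the difference in Gibbs free energy between the saddle point and the reactant, the quantity that enters the rate constant at a given temperature. Here you get a 22.6 kcal/mol barrier in free energy (harmonic, 1 atm) above the reactant at its lowest located minimum at ωB97M-V/def2-TZVP//B3LYP-D3(BJ)/def2-SVP in the gas phase. Going from electronic energy to free energy (harmonic, 1 atm) at B3LYP-D3(BJ)/def2-SVP in the gas phase lowers the barrier, counted from the reactant at its lowest located minimum, by 2.1 kcal/mol. And the low modes? Treated the other way, they give a 22.6 kcal/mol barrier in free energy (low modes after Grimme, 1 atm) above the reactant at its lowest located minimum at ωB97M-V/def2-TZVP//B3LYP-D3(BJ)/def2-SVP in the gas phase. Then take the standard state, where you find a 22.6 kcal/mol barrier in free energy (harmonic, 1 M) above the reactant at its lowest located minimum at ωB97M-V/def2-TZVP//B3LYP-D3(BJ)/def2-SVP in the gas phase. With both choices made, the value is a 22.6 kcal/mol barrier in free energy (low modes after Grimme, 1 M) above the reactant at its lowest located minimum at ωB97M-V/def2-TZVP//B3LYP-D3(BJ)/def2-SVP in the gas phase.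

What if you keep the structures and change the level of theory? Keeping the structures of the saddle point and of the minima on both sides as B3LYP-D3(BJ)/def2-SVP gave them, the barrier in electronic energy above the reactant at its lowest located minimum in the gas phase is 21.6 kcal/mol at B3LYP-D3(BJ)/def2-SVP, 27.5 kcal/mol at M06-2X/def2-TZVP, 24.3 kcal/mol at PBE0-D3(BJ)/def2-TZVP and 24.7 kcal/mol at ωB97M-V/def2-TZVP. Set against the level that supplied the geometries, in electronic energy in the gas phase, the change from B3LYP-D3(BJ)/def2-SVP to M06-2X/def2-TZVP//B3LYP-D3(BJ)/def2-SVP raises the barrier, counted from the reactant at its lowest located minimum, by 5.9 kcal/mol. Likewise, in electronic energy in the gas phase, the change from B3LYP-D3(BJ)/def2-SVP to PBE0-D3(BJ)/def2-TZVP//B3LYP-D3(BJ)/def2-SVP raises the barrier, counted from the reactant at its lowest located minimum, by 2.7 kcal/mol.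

What about a surrounding medium? For acetonitrile, going from the gas phase to a conductor-like polarizable continuum model of acetonitrile at B3LYP-D3(BJ)/def2-SVP, in electronic energy, moves the barrier, counted from the reactant at its lowest located minimum, by 0.8 kcal/mol, which counts as about the same. With the second model of that solvent, going from the gas phase to the SMD (solvation model based on density) continuum model of acetonitrile at B3LYP-D3(BJ)/def2-SVP, in electronic energy, moves the barrier, counted from the reactant at its lowest located minimum, by 0.7 kcal/mol, which counts as about the same. For toluene, going from the gas phase to a conductor-like polarizable continuum model of toluene at B3LYP-D3(BJ)/def2-SVP, in electronic energy, moves the barrier, counted from the reactant at its lowest located minimum, by 0.5 kcal/mol, which counts as about the same. With its second model, going from the gas phase to the SMD (solvation model based on density) continuum model of toluene at B3LYP-D3(BJ)/def2-SVP, in electronic energy, moves the barrier, counted from the reactant at its lowest located minimum, by 0.4 kcal/mol, which counts as about the same.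

Where does the step lead?

The step has a -19.9 kcal/mol reaction energy in electronic energy between the minima at the two ends of the path at ωB97M-V/def2-TZVP//B3LYP-D3(BJ)/def2-SVP in the gas phase.

It also shows a -23.7 kcal/mol reaction energy in electronic energy between the minima at the two ends of the path at B3LYP-D3(BJ)/def2-SVP in the gas phase.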